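Question: in `CN(N)[C:3](=O)/[CH:5]=[CH:2]\[O:1]N>>CN(N)[C:3](=O)[O:1]N.[CH:2]#[CH:5]`, C3-O1 has to be made while C3-C5 and C2-O1 have to be broken; what barrier does the step have in two kinds of calculation, where does that place it among the steps of its class, and what is to be allowed for on a next step of the class?

A carbon-oxygen bond forms, a carbon-carbon bond breaks, a carbon-oxygen bond breaks and a carbon-carbon double bond becomes a triple bond: this step and the other members of its class, steps that start from one molecule, taken from a public data set and computed anew, share this pattern of bonds. Membership goes by the changing bonds and by which of them share an atom, not by what else the molecule bears; the largest member has 10 non-hydrogen atoms.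

In the reactant `CN(N)[C:3](=O)/[CH:5]=[CH:2]\[O:1]N` the atoms C3, C5, C2 and O1 stand in a chain. C3 is a carbonyl carbon: besides C5 it bears a doubly bonded oxygen and a nitrogen, and that nitrogen carries a methyl group and an amino group. C5 and C2 are joined by the double bond C2-C5, and each bears one hydrogen. C3 and O1 stand cis across that double bond as drawn. O1 is bonded to C2 and to the nitrogen of a second amino group. At the saddle point the reacting atoms form a ring of four atoms. In the product `CN(N)[C:3](=O)[O:1]N` the new bond C3-O1 joins the carbonyl carbon to the oxygen that carries the second amino group, and C3 now bears only oxygen and nitrogen. The other product `[CH:2]#[CH:5]` holds C2 and C5 joined by a triple bond.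

Counted from the minimum at the reactant end of the path: electronic energies, gas phase, geometries from B3LYP-D3(BJ)/def2-SVP throughout. This step's barrier is 81.8 kcal/mol at B3LYP-D3(BJ)/def2-SVP and 80.0 kcal/mol at ωB97M-V/def2-TZVP: it moves by -1.8 kcal/mol. The class's own record, 87 steps computed alike: a median move of +0.3 kcal/mol, eight of ten from -4.0 kcal/mol to +4.1 kcal/mol: this step lies inside that span. A small median move, +0.3 kcal/mol: the allowance is what to mind; the barrier at ωB97M-V/def2-TZVP of a next step computed alike is estimated by its barrier at B3LYP-D3(BJ)/def2-SVP with the class's median added, give or take 4.3 kcal/mol: of the steps counted, eight of ten or more bear that out. Left as it stands, this step's 81.8 kcal/mol at B3LYP-D3(BJ)/def2-SVP lies 1.8 kcal/mol from its barrier at ωB97M-V/def2-TZVP; with the median added the sum reads 82.1 kcal/mol and misses by 2.1 kcal/mol: within the allowance; on this step the median added makes the miss larger, not smaller. This step is itself among the 87 steps counted.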